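Read as drawn, `O=[C:9]1[CH2:2][CH2:3][C@H:1]1F>>O=[C:9]=[CH:1]F.[CH2:2]=[CH2:3]` puts one fluorine atom and one hydrogen on C1, and C1 stands directly next to the carbonyl carbon C9. As drawn, from left to right, this step is a [2+2] cycloreversion of a cyclobutanone to a ketene and an alkene. The reactant `O=[C:9]1[CH2:2][CH2:3][C@H:1]1F` has a four-membered ring of carbon atoms: in sequence the ring atoms are C9, C2, C3 and C1, with C1 bonded back to C9. C9 bears the oxygen of the carbonyl group and carries no hydrogen. C2 and C3 are two methylene groups, each with two hydrogens and no other substituent. C1 is the one stereocentre of the molecule, and its four different neighbours are the fluorine, the hydrogen, C3 and C9. The carbonyl carbon therefore has two ring neighbours of different kinds: the fluorine-bearing C1 on one side and the methylene carbon C2 on the other. Two ring bonds break, C1-C3 and C2-C9, and they lie opposite each other in the ring. The two remaining ring bonds, C1-C9 and C3-C2, each rise to a double bond. The bonds from carbon to hydrogen and to fluorine appear unchanged on both sides of the equation, and so does the double bond between C9 and its oxygen. One molecule thus gives two. In `O=[C:9]=[CH:1]F`, C9 now carries two double bonds, one to oxygen and one to C1, while C1 has the fluorine, the hydrogen and C9 as its three neighbours and is no longer a stereocentre. In `[CH2:2]=[CH2:3]`, C2 and C3 are joined by the new double bond, each as a methylene end. B3LYP-D3(BJ)/def2-SVP, gas phase, for energies, geometries and harmonic frequencies alike; in this class one molecule passes through the saddle point, and both barriers count from the reactant at its lowest located minimum. Zero-point energy is what a molecule's vibrations keep at absolute zero; a barrier takes in its change from starting point to saddle point. This reaction's barrier: 53.4 kcal/mol in electronic energy, 50.8 kcal/mol with zero-point energy; the correction is -2.6 kcal/mol. 44 reactions of the class are counted: their median correction is -2.2 kcal/mol, and four of five run from -2.6 kcal/mol to -2.0 kcal/mol. For a further reaction of the class: its electronic barrier less 2.2 kcal/mol, margin 0.4 kcal/mol: enough in at least four of five counted reactions. Here: 51.2 kcal/mol with the median correction, 50.8 kcal/mol by the calculation: 0.4 kcal/mol apart, inside the margin.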